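Note to self: start from the drawing, `C1C[N+:9]([O-:3])=[CH:1]C1.C1CC[C:2](=[S:7])CC1>>C1CC[C:2]2(CC1)[O:3][N:9]1CCC[C@@H:1]1[S:7]2`. C1 carries one hydrogen and one ring methylene group, and it is double-bonded to N9 inside a five-membered ring. N9 holds the formal plus charge and the formal minus sits on O3, bonded to N9. C2 has two ring methylene groups beside it, in a six-membered ring, and S7 is double-bonded to it with nothing else on the sulfur. Partner A is `[O-:3][N+:9]1=[CH:1]CCC1`, which bears C1, O3 and N9, and partner B is `[S:7]=[C:2]1CCCCC1`, which bears C2 and S7. As drawn, from left to right, this step is a 1,3-dipolar cycloaddition of a nitrone to a thiocarbonyl group.

Two bonds form, C1-S7 and O3-C2. C1-N9 drops to a single bond, and S7-C2 drops to a single bond. The atoms C1, N9, O3, C2 and S7 end up in a new five-membered ring, with C2 shared by that ring and the old six-membered one. Open questions for the transition state: how long are the new bonds, how far has each come, which partner gives electrons, what does the bending of each partner cost?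

By bond order is meant the Wiberg bond order in the IAO basis, by charge the IAO charge, at B3LYP-D3(BJ)/def2-SVP. Lengths first. The optimised structure has C1-S7 at 2.57 Å and O3-C2 at 1.95 Å at the transition state. For scale, the path ends with a C1-S7 distance of 1.88 Å at the product end of the path and an O3-C2 distance of 1.46 Å. In bond order, C1-S7 stands at 33% of its change in bond order at the transition state, and O3-C2 stands at 46% of its change in bond order. The two forming bonds have made 39% of their change in bond order on average, with a synchronicity of 0.83 at the transition state in the calculation. Of the bonds already drawn, the structure has C1-N9 with a bond order of 1.44 at the transition state, S7-C2 with a bond order of 1.40 and O3-N9 with a bond order of 1.18. Where between reactant and product does that lie? This is an early transition state.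

Now the electrons: partner A has given up 0.16 e of charge at the transition state, and partner B has taken up 0.16 e of charge at the transition state. S7 starts with -0.14 e on S7 at the reactant end of the path and then carries -0.27 e on S7 at the transition state. For the frontier orbitals, the gap from the HOMO of partner A to the LUMO of partner B at B3LYP-D3(BJ)/def2-SVP, 4.0 eV, is smaller than the gap from the HOMO of partner B to the LUMO of partner A at B3LYP-D3(BJ)/def2-SVP, 5.3 eV.

Next the cost of bending. What follows is electronic energy at ωB97M-V/def2-TZVP on geometries from B3LYP-D3(BJ)/def2-SVP in the gas phase wherever nothing else is named, with each barrier counted from the complex of the two partners. The electronic distortion energy of partner A at B3LYP-D3(BJ)/def2-SVP in the gas phase, 8.1 kcal/mol, is smaller than that of partner B, 9.2 kcal/mol. The other side of the ledger is an electronic interaction energy of -26.5 kcal/mol between the two distorted partners at the transition state at B3LYP-D3(BJ)/def2-SVP in the gas phase.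

How high is the climb, then? The calculation gives a 4.3 kcal/mol barrier in electronic energy above the complex of the two partners at ωB97M-V/def2-TZVP//B3LYP-D3(BJ)/def2-SVP in the gas phase. And where does the step end? It comes out with a reaction energy of -20.7 kcal/mol in electronic energy between the minima at the two ends of the path at ωB97M-V/def2-TZVP//B3LYP-D3(BJ)/def2-SVP in the gas phase.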